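Which bonds change in the step `CCO[C:3]1=[C:2](C(=O)OC)[C:5](=[O:6])[C:9](=[O:7])[N:4]1C>>CCO/[C:3]([C:2](C(=O)OC)=[C:5]=[O:6])=[N:4]\C.[C-:9]#[O+:7]`, and what barrier does the step carry? As drawn, from left to right, this step is a loss of carbon monoxide from a pyrrole-2,3-dione to an imidoylketene. N4-C9 and C9-C5 have to break, and no bond between atoms that are apart in the reactant has to be made. Both of these bonds end at C9, and they are the two ring bonds of that atom. The reactant is a five-membered ring of one nitrogen and four carbon atoms. N4 carries a methyl group and is bonded to C3 and C9. C3 carries an ethoxy group through its oxygen and stands in a double bond to C2. C2 carries a methyl ester group and is joined by a single bond to C5. C5 is a ketone carbon with O6 doubly bonded to it, and a single bond joins it to C9. C9 is the amide carbon of the ring, with O7 doubly bonded to it and N4 on its other side. Opening the ring at N4-C9 and C9-C5 sets C9 free with O7 as carbon monoxide, and C9-O7 rises to a triple bond. In the open chain that remains, N4-C3 rises to a double bond, an imine unit with the methyl group on N4 and the ethoxy group on C3. C2-C3 drops to a single bond and C5-C2 rises to a double bond, which gives C5 a double bond on each side, to C2 and to O6, the ketene end, with the methyl ester group still on C2. Geometries from B3LYP-D3(BJ)/def2-SVP; on them electronic energies in the gas phase, barriers from the reactant at its lowest located minimum. The barrier of this step: 46.7 kcal/mol at B3LYP-D3(BJ)/def2-SVP; 41.8 kcal/mol at B3LYP-D3(BJ)/def2-TZVP; the move, -4.9 kcal/mol. In its class, 125 steps computed alike, the same change comes to -5.1 kcal/mol in the median and to between -5.6 kcal/mol and -4.6 kcal/mol in eight of ten: this step lies inside that span. A next step of this class computed alike: its barrier at B3LYP-D3(BJ)/def2-SVP plus the class's median, give or take 0.5 kcal/mol, is what to expect at B3LYP-D3(BJ)/def2-TZVP: it held in eight of ten or more of these steps. For this step too the sum came within the allowance: 41.6 kcal/mol, 0.2 kcal/mol from its barrier at B3LYP-D3(BJ)/def2-TZVP; taken as it is, the barrier at B3LYP-D3(BJ)/def2-SVP misses that at B3LYP-D3(BJ)/def2-TZVP by 4.9 kcal/mol; this step is itself among the 125 steps counted.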